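Exam question: follow the step `Clc1ccc([N:4]=[N+:1]=[N-:7])cc1.CCS(=O)(=O)[C:3]#[N:6]>>CCS(=O)(=O)[c:3]1[n:4](-c2ccc(Cl)cc2)[n:1][n:7][n:6]1` from its reactant end to its product end, and state how high the barrier is and where the transition state lies.

Answer: at the reactant end stand two separate molecules, `Clc1ccc([N:4]=[N+:1]=[N-:7])cc1` and `CCS(=O)(=O)[C:3]#[N:6]`. One is an azide on a benzene ring. It holds a chain of three nitrogens, N4, N1 and N7, in which N4 is bonded to the ring, N1 carries the formal positive charge and N7 carries the formal negative charge. A chlorine stands on the ring, para to N4. The other molecule has a cyano group on sulfur: C3 is triple-bonded to N6 and singly bonded to the sulfur of an ethylsulfonyl group.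

The drawn product is `CCS(=O)(=O)[c:3]1[n:4](-c2ccc(Cl)cc2)[n:1][n:7][n:6]1`. It holds a ring of five atoms, C3, N4, N1, N7 and N6: one carbon and four nitrogens. The chlorophenyl ring stays on N4, and the ethylsulfonyl group stays on C3. Two bonds form. N4-C3 joins one end of the azide chain to the carbon of the cyano group, and N7-N6 joins the opposite end of the chain to the nitrogen of that group. C3-N6 and N1-N7 both stand in the new ring.

As drawn, from left to right, this step is a 1,3-dipolar cycloaddition of an organic azide to a cyano group.

Now the path itself. Unless something else is named, an energy here is an electronic energy at B3LYP-D3(BJ)/def2-SVP in the gas phase and a barrier is counted from the complex of the two partners. The bond orders are of Wiberg's kind, in the IAO basis. The atoms to watch are N4 and C3 in one pair, N7 and N6 in the other. The point at 4% of the stretch of the path in which the bonds change has an electronic energy at B3LYP-D3(BJ)/def2-SVP in the gas phase of 8.9 kcal/mol above the complex of the two partners, with 2.30 Å for N4-C3 (bond order 0.11), 2.61 Å for N7-N6 (0.05).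

How high is the barrier? In the calculation, the barrier comes out as a 17.8 kcal/mol barrier at B3LYP-D3(BJ)/def2-SVP in the gas phase, in electronic energy, above the complex of the two partners. Beside it stands a 22.4 kcal/mol barrier at ωB97M-V/def2-TZVP//B3LYP-D3(BJ)/def2-SVP in the gas phase, in electronic energy, above the complex of the two partners.

Where does the transition state lie? The transition state lies at 42% of the stretch of the path in which the bonds change.

How far have the bond changes come at that point? Judged by how far the bond changes have come at the transition state, 28% on average (under 40% early, over 60% late), the transition state is early; the per cent of the stretch says where it lies on the way, which is another measure. The path has a single stage.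

The next place to read N4-C3 and N7-N6 lies beyond the transition state. The point at 51% of the stretch of the path in which the bonds change has an electronic energy at B3LYP-D3(BJ)/def2-SVP in the gas phase of 16.6 kcal/mol above the complex of the two partners, with 1.77 Å for N4-C3 (bond order 0.58), 2.13 Å for N7-N6 (0.41).

At 51% of that stretch the path is not yet at its end: the energy there lies 46.6 kcal/mol above the minimum at the product end of the path. For the step, the calculation gives a -30.0 kcal/mol reaction energy at B3LYP-D3(BJ)/def2-SVP in the gas phase, in electronic energy, between the minima at the two ends of the path.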